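`CC[C:5](C1CC1)=[O+:9][BH-:7](C)C`

Two bonds concern you in this step, H7-C5 and B7-H7, and here is the reaction as drawn: `CC[C:5](C1CC1)=[O+:9][BH-:7](C)C>>CC[C@@H:5](C1CC1)[O:9][B:7](C)C`. The step drawn here, read from left to right, is a hydride shift from boron to carbon in the Lewis adduct of a borane and a carbonyl compound. What do you see on the left? You see one molecule, a ketone whose oxygen O9 is bound to the boron atom B7. C5 is the carbonyl carbon: it carries an ethyl group and a cyclopropyl group and is double-bonded to O9. B7 carries two methyl groups and H7. Where are the formal charges? O9 bears the plus charge and B7 the minus charge. And on the right? You again see one molecule, this time with no formal charges, in which O9 bridges C5 and B7. H7-C5 forms as the hydrogen H7 passes from B7 to C5, and B7-H7 breaks. C5-O9 drops to a single bond. What sits at C5 now? You count four different groups: ethyl, cyclopropyl, H7 and O9, and the product is drawn with one defined configuration at that centre. B7 ends with three partners: its two methyl groups and O9.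

Both levels are run on one set of geometries, from B3LYP-D3(BJ)/def2-SVP; the comparison is of electronic energies in the gas phase; a reaction energy is the difference between the reactant and the product, each at its lowest located minimum. The reaction energy of this step is -39.3 kcal/mol at M06-2X/def2-TZVP, -37.8 kcal/mol at ωB97M-V/def2-TZVP; that is a shift of +1.5 kcal/mol. For this class (253 counted steps), shifts run from +1.8 kcal/mol to +2.6 kcal/mol in eight cases of ten, with a median of +2.2 kcal/mol; this step, one of those counted, lies under that span. As to a further step of the class, the reaction energy at ωB97M-V/def2-TZVP is estimated as the one at M06-2X/def2-TZVP plus 2.2 kcal/mol, allowing 0.4 kcal/mol, as far as that span reaches from the median; such a margin covers the move from one level to the other and says nothing of the error left at the second. Applied to this step, the rule turns -39.3 kcal/mol into -37.1 kcal/mol (plus 2.2 kcal/mol); the calculation at ωB97M-V/def2-TZVP has -37.8 kcal/mol; 0.7 kcal/mol apart, outside the margin.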